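The bonds you have to make in `CC(=O)[C:9](C)=[N+:8]=[N-:1].CCC[C:5]#[C:7]C>>CCC[C:5]1=[C:7](C)[N:1]=[N:8][C@:9]1(C)C(C)=O` are C9-C5 and N1-C7. No bond breaks as drawn. Still, C9-N8 drops to a single bond, and C5-C7, drawn triple on the left, is drawn double on the right. What closes? Follow the atoms round: C5, C7, N1, N8, C9 and back to C5, so the product is a five-membered ring. As drawn, from left to right, this step is a 1,3-dipolar cycloaddition of a diazo compound to an alkyne. Partner A is `CC(=O)[C:9](C)=[N+:8]=[N-:1]`, which bears N1, N8 and C9, and partner B is `C[C:7]#[C:5]CCC`, which bears C5 and C7.

Now look at what sits on the reacting atoms. C9 carries a methyl group and an acetyl group, C7 carries a methyl group, and C5 carries a propyl group. Put the open questions to yourself. Which of the two new bonds has come further at the transition state? Where does that point lie between reactant and product? Which partner gives electrons? And what does the whole step cost?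

Start with the geometry. The optimised saddle point has C9-C5 at 2.30 Å and N1-C7 at 2.19 Å at the transition state. Set beside that the finished ring, with C9-C5 measuring 1.51 Å at the product end of the path and N1-C7 measuring 1.43 Å. To judge progress you need a scale, and here bond orders are Wiberg bond orders in the IAO basis and charges are IAO charges. On that scale, the bond order of C9-C5 at the transition state, 0.27, and that of N1-C7, 0.30, are about the same. C9-C5 and N1-C7 are about equally far along at the transition state. How far along is the point as a whole? On average the two forming bonds stand at 28% of their change in bond order at the transition state, and this is an early transition state. What about the bonds that lose order? The same structure has a C9-N8 bond order of 1.23 at the transition state, with a C5-C7 bond order of 2.44 and an N8-N1 bond order of 2.26. Along the path the bonds change in one stage.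

Which way do electrons go? Begin with the frontier orbitals: the gap from the HOMO of partner A to the LUMO of partner B at B3LYP-D3(BJ)/def2-SVP, 7.6 eV, is larger than the gap from the HOMO of partner B to the LUMO of partner A at B3LYP-D3(BJ)/def2-SVP, 4.8 eV. Then count the charge on each side: partner A has given up 0.03 e of charge at the transition state, and partner B has taken up 0.03 e of charge at the transition state.

Now you need energies, and a convention comes with them: energies are given in free energy (harmonic, 1 M) at B3LYP-D3(BJ)/def2-SVP in the gas phase and a barrier is counted from the separated molecules, unless something else is named. What does it cost to bend each partner into shape? In the calculation, the electronic distortion energy of partner A at B3LYP-D3(BJ)/def2-SVP in the gas phase, 21.2 kcal/mol, is larger than that of partner B, 12.6 kcal/mol. Against that cost stands an electronic interaction energy of -19.4 kcal/mol between the two distorted partners at the transition state at B3LYP-D3(BJ)/def2-SVP in the gas phase. How high is the climb? By the calculation, the barrier in free energy (harmonic, 1 M) above the separated molecules in the gas phase, always with the saddle point and the minima on both sides as optimised at B3LYP-D3(BJ)/def2-SVP, comes to 27.5 kcal/mol at B3LYP-D3(BJ)/def2-SVP, 33.8 kcal/mol at M06-2X/def2-TZVP, 30.0 kcal/mol at PBE0-D3(BJ)/def2-TZVP and 30.7 kcal/mol at ωB97X-D/def2-SVP. And where does the step end? The computed step ends with a reaction energy of -28.4 kcal/mol in free energy (harmonic, 1 M) between the separate, relaxed molecules of the two sides at B3LYP-D3(BJ)/def2-SVP in the gas phase.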